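`c1coc([C:3]#[N+:10][CH-:2][C:1]2=[C:6]([CH3:9])CCC2)c1`

Let me start at the nitrile carbon. C3 carries a furan ring and is triply bonded to N10, which holds the formal positive charge. N10 is joined to C2, a carbon with one hydrogen and the formal negative charge. C2 is joined to C1. C1 is doubly bonded to C6. That double bond lies in a five-membered carbocycle. C6 carries a methyl group, C9, and H9 is one of its hydrogens.

The step as drawn is `c1coc([C:3]#[N+:10][CH-:2][C:1]2=[C:6]([CH3:9])CCC2)c1>>c1coc(/[CH:3]=[N:10]/[CH:2]=[C:1]2/CCC[C:6]2=[CH2:9])c1`. The step drawn here, read from left to right, is a [1,6] shift of hydrogen from a methyl group, cis to the dipole on the far carbon of the vinyl group, to the nitrile carbon of a C-vinyl nitrile ylide, giving a 2-azatriene.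

I read the changes off the two sides. H9-C3 forms. H9-C9 breaks. C9-C6 rises to a double bond. C1-C2 rises to a double bond. C6-C1 drops to a single bond. The carbon-nitrogen triple bond is drawn as a double bond on the right, and both formal charges are gone. So one hydrogen moves and the chain between its two carbons is redrawn.

Two things are open. How high is the saddle point between these two sides? And what happens to that height when I keep the structures and change the level of the energy?

A barrier needs a convention. I fix it now: energies are given in electronic energy at ωB97M-V/def2-TZVP//B3LYP-D3(BJ)/def2-SVP in the gas phase and a barrier is counted from the reactant at its lowest located minimum, unless something else is named. For H9 on its way from C9 to C3, the calculation finds a barrier of 18.1 kcal/mol above the reactant at its lowest located minimum, in electronic energy at ωB97M-V/def2-TZVP//B3LYP-D3(BJ)/def2-SVP in the gas phase.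

That is one figure for one saddle point. I keep the geometries and go through the other levels. One set of structures, the saddle point and the minima on both sides as optimised at B3LYP-D3(BJ)/def2-SVP, gives a barrier in electronic energy above the reactant at its lowest located minimum in the gas phase of 14.8 kcal/mol at B3LYP-D3(BJ)/def2-SVP, 15.0 kcal/mol at B3LYP-D3(BJ)/6-31G(d), 16.0 kcal/mol at ωB97X-D/def2-SVP, 17.5 kcal/mol at ωB97X-D/def2-TZVP and 18.1 kcal/mol at ωB97M-V/def2-TZVP.

Now I set each against the level that made the geometries. I begin with the same functional on another basis. With B3LYP-D3(BJ)/def2-SVP as the reference, B3LYP-D3(BJ)/6-31G(d)//B3LYP-D3(BJ)/def2-SVP moves the barrier, counted from the reactant at its lowest located minimum, by no more than 0.2 kcal/mol, in electronic energy in the gas phase: the two values count as about the same. Next I change the functional. With B3LYP-D3(BJ)/def2-SVP as the reference, ωB97X-D/def2-SVP//B3LYP-D3(BJ)/def2-SVP gives a barrier, counted from the reactant at its lowest located minimum, that is 1.2 kcal/mol higher, in electronic energy in the gas phase. Then I change the basis as well. With B3LYP-D3(BJ)/def2-SVP as the reference, ωB97X-D/def2-TZVP//B3LYP-D3(BJ)/def2-SVP gives a barrier, counted from the reactant at its lowest located minimum, that is 2.7 kcal/mol higher, in electronic energy in the gas phase.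

Last comes where the step leads, the product `C=C1CCC/C1=C/N=C/c1ccco1`. The step shows a reaction energy of -16.1 kcal/mol between the minima at the two ends of the path, in electronic energy at B3LYP-D3(BJ)/def2-SVP in the gas phase. It also shows a reaction energy of -21.4 kcal/mol between the minima at the two ends of the path, in electronic energy at ωB97M-V/def2-TZVP//B3LYP-D3(BJ)/def2-SVP in the gas phase.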